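`c1cncc([C:1](/[CH:7]=[CH:2]/COC[CH:9]=[CH2:4])=[CH2:5])c1`

Look for the two bonds to be made, C2-C9 and C5-C4, in this reaction: `c1cncc([C:1](/[CH:7]=[CH:2]/COC[CH:9]=[CH2:4])=[CH2:5])c1>>c1cncc([C:1]2=[CH:7][C@@H:2]3COC[C@H:9]3[CH2:4][CH2:5]2)c1`. The step drawn here, read from left to right, is an intramolecular Diels-Alder reaction.

What is the reactant? It is an open-chain ether with a pyridine ring at one end. C5, C1, C7 and C2 make up a conjugated diene, and C9 and C4 make up a separate alkene at the far end of the chain. What links the two? A tether of three atoms, methylene, oxygen, methylene, runs from C2 to C9. The C7-C2 double bond is drawn with C1 and the tether on opposite sides.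

What sits on the reacting carbons? C5 and C4 are terminal carbons with two hydrogens each. C1 has no hydrogen and carries the pyridine ring, joined through the ring carbon two bonds from the nitrogen. C7 has one hydrogen, and C2 and C9 each have one hydrogen and an end of the tether.

And the product? It is a bicyclic ether with a pyridine substituent. One ring is a six-membered carbocycle with one double bond, and the other is a five-membered ring holding the oxygen. C2-C9 forms and is shared by both rings, and C5-C4 forms in the carbocycle. What is lost? No atom leaves: C1-C5, C2-C7 and C9-C4 each drop to a single bond, and C7-C1 rises to a double bond. C2 and C9 are stereocentres in the product, each drawn with a defined configuration.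

The comparison is of electronic energies in the gas phase; by reaction energy is meant the difference between the reactant and the product, each at its lowest located minimum; both levels are run on one set of geometries, from B3LYP-D3(BJ)/def2-SVP. This step's reaction energy is -34.9 kcal/mol at B3LYP-D3(BJ)/def2-SVP and -37.0 kcal/mol at ωB97M-V/def2-TZVP; the shift is -2.1 kcal/mol. Among the 360 steps counted for this class, the shift has a median of -3.7 kcal/mol, eight of ten from -4.9 kcal/mol to -2.0 kcal/mol; this step is among those counted and lies inside that span. As to a further step of the class, take 3.7 kcal/mol off the value at B3LYP-D3(BJ)/def2-SVP, and the result estimates its reaction energy at ωB97M-V/def2-TZVP, usually to within 1.7 kcal/mol, as far as that span reaches from the median; the margin is on the shift between the two levels alone, not on how accurate either level is. Applied to this step, the rule turns -34.9 kcal/mol into -38.6 kcal/mol (less 3.7 kcal/mol); at ωB97M-V/def2-TZVP the calculation gives -37.0 kcal/mol, a gap of 1.6 kcal/mol, inside the margin.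

How often such an estimate holds was counted on some computed cases of the class; for further cases it may hold less often.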